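All the forecaster had to go on was the drawn reaction, `C1[C@@H]2[C@H]1[CH2:1][O:2]/[C:5]2=[N:7]\[H]>>[H][H].C1[C@@H]([C:5]#[N:7])[C@H]1[CH:1]=[O:2]`, the list of bonds that change, and the method to be used. It saw no optimised geometry and no energy. The starting material `[H]/[N:7]=[C:5]1\[O:2][CH2:1][C@H]2C[C@@H]12` is a five-membered ring that carries an imine nitrogen on C5 and is fused to a cyclopropane. The products are `[H][H]` and the open-chain `[N:7]#[C:5][C@@H]1C[C@@H]1[CH:1]=[O:2]`, in which the cyclopropane is still there. To get from one side to the other, C5-O2 breaks, C1-H1 breaks, N7-H7 breaks, and H7-H1 forms. On paper O2-C1 rises to a double bond, and the imine end becomes a cyano group. The atoms H1, C1, O2, C5, N7 and H7 make up the loop in which all of this happens.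

The forecaster reasoned that the step would be a closed-loop fragmentation in which the two hydrogens meet while the ring opens. It thought that such a loss of hydrogen should be demanding, since two strong bonds to hydrogen have to go while the new bond between the hydrogens would still be weak. It expected the polar framework and the readiness of the imine nitrogen to become a nitrile to ease the climb somewhat, and it guessed its barrier on those grounds. At the top of the climb the forecaster pictured the two hydrogens already close to each other, though further apart than they would be in the free molecule. The bond from nitrogen to its hydrogen was expected to be stretched a good way but not yet gone. With making and breaking of bonds assumed to be roughly midway, the forecaster judged that the transition state would be central.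

Now to the optimised saddle point, starting with the pair of hydrogens. The calculation has H7-H1 at 1.37 Å at the transition state, against H7-H1 at 0.76 Å at the product end of the path. On this distance, the blind forecast of 1.02 Å for H7-H1 at the transition state was 0.35 Å too short. The hydrogen on nitrogen comes next: the optimised structures show N7-H7 at 1.03 Å at the reactant end of the path and N7-H7 at 1.11 Å at the transition state. The forecast of 1.35 Å for N7-H7 was 0.24 Å too long. The ring bond tells its own tale, with C5-O2 at 1.37 Å at the reactant end of the path and C5-O2 at 2.73 Å at the transition state.

How far has each bond come? A word on terms: by bond order is meant the Wiberg bond order in the IAO basis, by charge the IAO charge, at B3LYP-D3(BJ)/def2-SVP. For the ring bond, C5-O2 has made 89% of its change in bond order at the transition state, while C1-H1 has made 28% of its change in bond order. For the two remaining bonds, N7-H7 has made 24% of its change in bond order, and H7-H1 has made 13% of its change in bond order. In sequence, along the path C5-O2 changes before C1-H1, and along the path C5-O2 changes before N7-H7. Over the whole set, the four forming and breaking bonds have made 39% of their change in bond order on average at the transition state. As to where the saddle point lies, the blind forecast that the transition state would be central does not hold: the transition state is early.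

That leaves the height of the climb. The convention is this: unless something else is named, an energy here is an electronic energy at ωB97M-V/def2-TZVP on geometries from B3LYP-D3(BJ)/def2-SVP in the gas phase, and a barrier is counted from the minimum at the reactant end of the path. The overall change comes out as a reaction energy of 32.6 kcal/mol in electronic energy between the minima at the two ends of the path at ωB97M-V/def2-TZVP//B3LYP-D3(BJ)/def2-SVP in the gas phase. Across the three methods, the barrier in electronic energy above the minimum at the reactant end of the path in the gas phase, always with the saddle point and the minima on both sides as optimised at B3LYP-D3(BJ)/def2-SVP, comes to 90.4 kcal/mol at B3LYP-D3(BJ)/def2-SVP, 95.9 kcal/mol at M06-2X/def2-TZVP and 96.0 kcal/mol at ωB97M-V/def2-TZVP. For the height, the blind forecast of 57.0 kcal/mol for the barrier in electronic energy above the minimum at the reactant end of the path at ωB97M-V/def2-TZVP//B3LYP-D3(BJ)/def2-SVP in the gas phase was 39.0 kcal/mol too low.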